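The forecaster could see the two drawn structures, the list of bonds that change, the level and the medium. It could see no energy, no distance and no bond order of the calculation.

What do the structures say by themselves? The reactant `[H]/[N:3]=[C:9](\N)[C:1](=O)[O:4][CH3:6]` carries a methyl ester on C1, and C1 is joined to C9, which bears an amino group and the imine nitrogen N3. In the product `N/[C:9](=[NH+:3]/[CH3:6])[C:1]([O-])=[O:4]` the methyl carbon C6 sits on N3. So C6-N3 forms and C6-O4 breaks, within one molecule. As drawn, the product has a positive formal charge on N3 and a negative one on a carboxylate oxygen, where the reactant has no formal charge at all.

How did the forecaster get from there to a barrier? The forecaster pictured a substitution at the methyl carbon with the lone pair of N3 attacking and O4 leaving. It reasoned that such a substitution would want the two heteroatoms on opposite sides of C6. The forecaster argued that the cyclic arrangement of N3, C9, C1, O4 and C6 could not offer that angle, so that the barrier should lie above that of a methyl transfer between two separate molecules. The forecaster judged the nitrogen a reasonable nucleophile and the carboxylate a reasonable leaving group, and it thought that this would keep the step feasible.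

What did it think of the distances and of the position? The forecaster assumed that a product with separated charges should be costly where nothing surrounds the molecule. From this it inferred that the transition state would come late on the path. The new bond to nitrogen was expected to be somewhat shorter there than the departing bond to oxygen, and both were expected to be stretched beyond ordinary single bonds.

Now the geometry of the optimised structures. The ester bond starts with C6-O4 measuring 1.43 Å at the reactant end of the path, and the new bond ends with C6-N3 measuring 1.47 Å at the product end of the path. Between these two minima, the path has a single stage, and the saddle point has a single imaginary frequency of 606i cm-1.

Where does the methyl carbon stand relative to the nitrogen? The saddle point shows C6-N3 measuring 2.15 Å at the transition state. The forecast of 2.00 Å for C6-N3 came out 0.15 Å too short, which counts as a hit.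

And relative to the oxygen it is leaving? There the optimised structure has C6-O4 measuring 2.03 Å. On this distance, the forecast of 2.05 Å for C6-O4 came out 0.02 Å too long, which counts as a hit. The guess that C6-N3 would be shorter than C6-O4 at the transition state does not hold, however: it is the longer of the two.

How high is the climb? A word on conventions is needed here: barriers are counted from the minimum at the reactant end of the path; unless something else is named they are given in electronic energy, in the gas phase, at ωB97M-V/def2-TZVP//B3LYP-D3(BJ)/def2-SVP. Across the three functionals, with the saddle point and the minima on both sides kept as optimised at B3LYP-D3(BJ)/def2-SVP, the barrier in electronic energy above the minimum at the reactant end of the path in the gas phase comes to 50.9 kcal/mol at B3LYP-D3(BJ)/def2-SVP, 57.2 kcal/mol at M06-2X/def2-TZVP and 53.4 kcal/mol at ωB97M-V/def2-TZVP. As to the height, the blind forecast of 47.0 kcal/mol for the barrier in electronic energy above the minimum at the reactant end of the path at ωB97M-V/def2-TZVP//B3LYP-D3(BJ)/def2-SVP in the gas phase came out 6.4 kcal/mol too low.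

How far have the bonds come at the top? For what follows, by bond order is meant the Wiberg bond order in the IAO basis, by charge the IAO charge, at B3LYP-D3(BJ)/def2-SVP. In these terms C6-N3 stands at 39% of its change in bond order at the transition state, and C6-O4 stands at 51% of its change in bond order. As a mean, the two forming and breaking bonds have made 45% of their change in bond order on average. That leaves the position of the saddle point on the path: the blind forecast that the transition state would be late does not hold: the transition state is central.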